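`C[c:3]1[n:8][n:2][cH:6][n:1][n:11]1.C[Si](C)(C)C[C:5]#[CH:4]>>C[Si](C)(C)C[C:5]1=[CH:4][C@@:3]2(C)[N:8]=[N:2][C@@H:6]1[N:1]=[N:11]2`

`C[c:3]1[n:8][n:2][cH:6][n:1][n:11]1.CC(C)(C)[C:5]#[CH:4]>>CC(C)(C)[C:5]1=[CH:4][C@@:3]2(C)[N:8]=[N:2][C@@H:6]1[N:1]=[N:11]2`

The two reactions drawn here belong to one class: read from left to right, each is a Diels-Alder reaction of an azine with an alkyne.

The single change between the two structures lies on C5 of the alkyne, where the (trimethylsilyl)methyl member carries a (trimethylsilyl)methyl group and the tert-butyl member a tert-butyl group. In the (trimethylsilyl)methyl member, a methylene carbon is bonded to C5, and a silicon atom bearing three methyl groups is bonded to that methylene carbon. In the tert-butyl member, a quaternary carbon bearing three methyl groups is bonded to C5. The varied group therefore sits directly on a reacting atom. The azine is common to both members: a six-membered ring of four nitrogen atoms and two carbon atoms, running C3, N8, N2, C6, N1, N11, with a methyl group on C3 and a hydrogen on C6. In each alkyne, C4 is the terminal carbon and bears a hydrogen. In both members, C3-C4 and C6-C5 form. No bond is drawn as broken: the azine ring remains whole. C3-N8, C3-N11, N2-C6 and N1-C6 each drops to a single bond, N8-N2 and N11-N1 each rises to a double bond, and C4-C5 is drawn as a double bond in the products. Each product is a bridged bicycle with C3 and C6 as bridgeheads, linked by the three two-atom bridges C4-C5, N8-N2 and N11-N1.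

One set of geometries, from the gas phase, serves both media; the zero of both barriers is the separated molecules; which barrier is the lower is said only for gaps over 1.0 kcal/mol; the barriers are given in electronic energy, all of them at B3LYP-D3(BJ)/def2-SVP. In the gas phase one finds a barrier of 11.4 kcal/mol for the (trimethylsilyl)methyl member and of 13.6 kcal/mol for the tert-butyl member: the (trimethylsilyl)methyl member has the lower barrier, by 2.2 kcal/mol. In a conductor-like polarizable continuum model of acetonitrile, the (trimethylsilyl)methyl member has a barrier of 12.2 kcal/mol and the tert-butyl member one of 13.6 kcal/mol: the (trimethylsilyl)methyl member has the lower barrier, by 1.4 kcal/mol. From the gas phase to the conductor-like model of acetonitrile the (trimethylsilyl)methyl member's barrier moves by +0.8 kcal/mol and the tert-butyl member's by 0.0 kcal/mol; the gap between the two, counted as the tert-butyl member's barrier less the (trimethylsilyl)methyl member's, changes from +2.2 kcal/mol to +1.4 kcal/mol, by 0.8 kcal/mol. Over 100 counted pairs, made of 84 reactions of this class, a gap moves by 0.4 kcal/mol in the median where a barrier moves by 0.3 kcal/mol (sizes alone), and by 0.9 kcal/mol or less in eight pairs of ten; of the 46 pairs with a called gap in the gas phase the order is the same in the conductor-like model of acetonitrile for 33, the other way round for 1 and too close to call for 12; the class's count takes in this pair too. For a further pair of this class, the gap in the gas phase carries over to the conductor-like model of acetonitrile as it is, within 0.9 kcal/mol in eight cases of ten; a barrier by itself moves by 0.3 kcal/mol in the median, no further than a gap (0.4 kcal/mol); these numbers leave aside how near the continuum model comes to the truth. For this pair the gap's move is 0.8 kcal/mol: within the 0.9 kcal/mol that covers eight cases of ten; the (trimethylsilyl)methyl member has the lower barrier in the gas phase and in the conductor-like model of acetonitrile alike: the order holds.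

How often such an estimate holds was counted on some computed cases of the class; for further cases it may hold less often.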